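`COC[C:4]1=[CH:6][C:7](=O)[C@@H:3]1Cl`

I start with what is drawn. The ring has four atoms: C3, C4, C6 and C7. C3 carries the chlorine and one hydrogen. C4 carries the methoxymethyl group. C6 carries one hydrogen. C7 is the carbonyl carbon, and it is bonded to the chlorine-bearing C3. Here is the step: `COC[C:4]1=[CH:6][C:7](=O)[C@@H:3]1Cl>>COC/[C:4]([CH:6]=[C:7]=O)=[CH:3]/Cl`.

Now I read the bonds. C7-C3 breaks. C7-C6 rises to a double bond. C4-C3 rises to a double bond. C6-C4 drops to a single bond. The ring is gone. The step drawn here, read from left to right, is an electrocyclic ring opening of a cyclobutenone to a vinylketene.

How high is the climb? The forecaster reasoned that the chlorine must turn inward toward the ketene arm. It reasoned that a lone-pair donor should prefer the outward turn. Forcing the chlorine inward should therefore cost energy on top of the barrier of the parent ring. The forecaster thought that opening the four-membered ring should partly offset the cost of breaking the carbon-carbon bond.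

And where does it end? The forecaster expected the loss of the ring to roughly balance the lower stability of a ketene against a ketone. It expected the cis arrangement of chlorine and ketene arm to add a small cost. The vinylketene would then lie above the reactant.

Now I need numbers. Energies are given in electronic energy at ωB97M-V/def2-TZVP//B3LYP-D3(BJ)/def2-SVP in the gas phase, unless something else is named, and a barrier is counted from the reactant at its lowest located minimum. For this saddle point the calculation gives a barrier of 34.2 kcal/mol in electronic energy above the reactant at its lowest located minimum at ωB97M-V/def2-TZVP//B3LYP-D3(BJ)/def2-SVP in the gas phase. The blind forecast of 33.0 kcal/mol for the barrier in electronic energy above the reactant at its lowest located minimum at ωB97M-V/def2-TZVP//B3LYP-D3(BJ)/def2-SVP in the gas phase lies 1.2 kcal/mol under the calculated value and counts as a hit.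

I turn to the starting point. The minimum at the reactant end of the path is a starting point of its own. From it I count a barrier of 34.2 kcal/mol in electronic energy above the minimum at the reactant end of the path at ωB97M-V/def2-TZVP//B3LYP-D3(BJ)/def2-SVP in the gas phase.

Next I keep the geometries and change the level. The barrier in electronic energy above the reactant at its lowest located minimum in the gas phase, always with the saddle point and the minima on both sides as optimised at B3LYP-D3(BJ)/def2-SVP, comes to 31.5 kcal/mol at B3LYP-D3(BJ)/def2-SVP, 32.7 kcal/mol at B3LYP/6-31G(d), 33.2 kcal/mol at PBE0-D3(BJ)/def2-TZVP and 34.2 kcal/mol at ωB97M-V/def2-TZVP. I measure two of these changes from the level of the geometries. In electronic energy in the gas phase, the change from B3LYP-D3(BJ)/def2-SVP to B3LYP/6-31G(d)//B3LYP-D3(BJ)/def2-SVP raises the barrier, counted from the reactant at its lowest located minimum, by 1.2 kcal/mol. Now the other one. In electronic energy in the gas phase, the change from B3LYP-D3(BJ)/def2-SVP to PBE0-D3(BJ)/def2-TZVP//B3LYP-D3(BJ)/def2-SVP raises the barrier, counted from the reactant at its lowest located minimum, by 1.7 kcal/mol.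

Last I put a continuum around the molecule. I begin with one solvent. Going from the gas phase to the SMD (solvation model based on density) continuum model of toluene at B3LYP-D3(BJ)/def2-SVP, in electronic energy, raises the barrier, counted from the reactant at its lowest located minimum, by 1.6 kcal/mol. Next I keep the model and change the solvent. Going from the gas phase to the SMD (solvation model based on density) continuum model of acetonitrile at B3LYP-D3(BJ)/def2-SVP, in electronic energy, raises the barrier, counted from the reactant at its lowest located minimum, by 2.4 kcal/mol. Then I keep the solvent and change the model. Going from the gas phase to a conductor-like polarizable continuum model of acetonitrile at B3LYP-D3(BJ)/def2-SVP, in electronic energy, raises the barrier, counted from the reactant at its lowest located minimum, by 1.9 kcal/mol.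

Now the end of the step. The path closes with a reaction energy in electronic energy between the minima at the two ends of the path at ωB97M-V/def2-TZVP//B3LYP-D3(BJ)/def2-SVP in the gas phase that comes to -3.6 kcal/mol. The geometry's own level has a reaction energy in electronic energy between the minima at the two ends of the path at B3LYP-D3(BJ)/def2-SVP in the gas phase that comes to -6.8 kcal/mol. The step also has a reaction energy in electronic energy between the separate, relaxed molecules of the two sides at ωB97M-V/def2-TZVP//B3LYP-D3(BJ)/def2-SVP in the gas phase that comes to -4.9 kcal/mol. The blind forecast of 4.0 kcal/mol for the reaction energy in electronic energy between the separate, relaxed molecules of the two sides at ωB97M-V/def2-TZVP//B3LYP-D3(BJ)/def2-SVP in the gas phase lies 8.9 kcal/mol over the calculated value.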